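Two bonds have to be broken in `CCC(=O)[C:6]1=[CH:5][CH2:4][C:1](=O)[O:3][C@H:2]1C>>CCC(=O)/[C:6]([CH:5]=[CH2:4])=[CH:2]/C.O=[C:1]=[O:3]`, C4-C1 and C2-O3, and no pair of atoms that is unbonded at the start becomes bonded at the end. The reactant is a six-membered lactone. Reading round the ring from the carbonyl carbon gives C1, the ring oxygen O3, the methyl-bearing carbon C2, then C6, C5 and the methylene carbon C4, which is bonded to C1. C6 carries a propanoyl group and is joined to C5 by the one double bond of the ring, and C2 carries a methyl group and one hydrogen. With C4-C1 and C2-O3 broken, C1 keeps its two oxygens, O3 and the carbonyl oxygen, and departs as carbon dioxide, `O=[C:1]=[O:3]`. O3-C1 rises to a double bond, which supplies the second carbon-oxygen double bond of that molecule. The remaining carbons form an open chain. C4-C5 rises to a double bond, C6-C2 rises to a double bond, and C5-C6 drops to a single bond. The organic product `[CH2:4]=[CH:5]/[C:6](=[CH:2]\C)C(=O)CC` is therefore a conjugated diene running from the methylene carbon C4 through C5 and C6 to C2, and the propanoyl group stays on C6 and the methyl group on C2. Counted in electron pairs, the two single bonds that break and the pi pair between C5 and C6 supply three pairs, and these three pairs end up between C4 and C5, between C6 and C2, and between O3 and C1. All six ring atoms of the reactant carry one of these changes. No hydrogen changes its carbon, and no atom bears a formal charge in the reactant or in either product. How high is the barrier to this ring opening?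

Each number in a solvent rests on single points at the gas-phase geometries, in electronic energy at B3LYP-D3(BJ)/def2-SVP, and is set against the gas phase; the barrier is counted from the minimum at the reactant end of the path; up to 0.5 kcal/mol counts as about the same. The calculation gives the step a barrier of 43.4 kcal/mol in the gas phase. For acetonitrile, the conductor-like model lowers the barrier by 0.6 kcal/mol; SMD lowers it by 0.4 kcal/mol: the second counts as about the same as in the gas phase. For toluene, the conductor-like model lowers the barrier by 0.3 kcal/mol; SMD lowers it by 0.1 kcal/mol: both count as about the same as in the gas phase. Between the two solvents in the conductor-like model the barrier differs by 0.3 kcal/mol, which counts as about the same. The charges are IAO charges. The labelled atoms are the ring atoms of the lactone as drawn, C1, O3, C2, C6, C5 and C4, and the bonds that change at them are C4-C1 and C2-O3, which break, and C4-C5, C6-C2, O3-C1 and C5-C6, which change their order. Signs aside, the labelled atoms bear 0.12 e more charge at the transition state than at the reactant end of the path. Take 100 steps computed alike whose labelled atoms bear over 0.10 e more charge, signs aside, at the transition state: acetonitrile in the conductor-like model lowers the barrier in 64 of them, leaves it about the same in 21 and raises it in 15; this step is among the 64 with the lower barrier; in SMD acetonitrile leaves this step's barrier about the same.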